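`CC(C)/[CH:9]=[CH:8]/[O:2][CH2:6]/[CH:7]=[CH:3]\C`

Let us draw the ring in which the bonds change: O2, C6, C7, C3, C9, C8 and back to O2. At the saddle point these reacting atoms form a ring of six atoms, and the calculation finds it as a boat. The starting material is `CC(C)/[CH:9]=[CH:8]/[O:2][CH2:6]/[CH:7]=[CH:3]\C`, an ether whose oxygen O2 carries an allyl arm on one side and a vinyl arm on the other. The allyl arm runs C6, C7, C3, with a methyl group on C3. The vinyl arm runs C8, C9, with an isopropyl group on C9.

We read the changes off the drawing. C9-C3 forms, and this joins the two carbon ends of the chain. O2-C6 breaks. C8-O2 rises to a double bond, and C8 becomes an aldehyde carbon. C6-C7 rises to a double bond, which leaves a terminal vinyl group. C9-C8 drops to a single bond, and C7-C3 drops to a single bond. What we end with is `CC(C)[C@@H:9]([C@H:3](C)[CH:7]=[CH2:6])[CH:8]=[O:2]`, where C9 and C3 are two neighbouring stereocentres.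

Every structure we use here, the saddle point and the minima on both sides, was optimised at B3LYP-D3(BJ)/def2-SVP in the gas phase; each other level is a single point on those structures. What stays open at the whiteboard? How high is the barrier at the level of the geometries? What do the two other levels give for this same saddle point? And what does each give for the reaction energy?

Before any energy we fix our convention: barriers are counted from the reactant at its lowest located minimum; unless something else is named they are given in electronic energy, in the gas phase, at B3LYP-D3(BJ)/def2-SVP.

For the climb from the ether to the boat, keeping the structures of the saddle point and of the minima on both sides as B3LYP-D3(BJ)/def2-SVP gave them, the barrier in electronic energy above the reactant at its lowest located minimum in the gas phase is 31.7 kcal/mol at B3LYP-D3(BJ)/def2-SVP, 30.5 kcal/mol at B3LYP-D3(BJ)/def2-TZVP and 39.2 kcal/mol at ωB97X-D/def2-SVP.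

Now the reaction energies, in the same order of levels. From ether to aldehyde we have a -13.7 kcal/mol reaction energy in electronic energy between the separate, relaxed molecules of the two sides at B3LYP-D3(BJ)/def2-SVP in the gas phase. Next in line stands a -12.1 kcal/mol reaction energy in electronic energy between the separate, relaxed molecules of the two sides at B3LYP-D3(BJ)/def2-TZVP//B3LYP-D3(BJ)/def2-SVP in the gas phase. The third level returns a -15.8 kcal/mol reaction energy in electronic energy between the separate, relaxed molecules of the two sides at ωB97X-D/def2-SVP//B3LYP-D3(BJ)/def2-SVP in the gas phase.

That leaves the shifts of the barrier against the level of the geometries. In electronic energy in the gas phase, the change from B3LYP-D3(BJ)/def2-SVP to B3LYP-D3(BJ)/def2-TZVP//B3LYP-D3(BJ)/def2-SVP lowers the barrier, counted from the reactant at its lowest located minimum, by 1.2 kcal/mol. In electronic energy in the gas phase, the change from B3LYP-D3(BJ)/def2-SVP to ωB97X-D/def2-SVP//B3LYP-D3(BJ)/def2-SVP raises the barrier, counted from the reactant at its lowest located minimum, by 7.5 kcal/mol.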